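On the page the step is `CN[CH:8](C[CH:4]=[O:1])[OH:5]>>CN[C:8](C[CH2:4][OH:1])=[O:5]`. A class here gathers steps in which the same bonds change; in this step a carbon-hydrogen bond forms, a hydrogen-oxygen bond forms, a carbon-hydrogen bond breaks, a hydrogen-oxygen bond breaks, a carbon-oxygen single bond becomes a double bond and a carbon-oxygen double bond becomes a single bond; its fellow members are steps that start from one molecule, from two public data sets, recomputed here. For the class it counts which bonds change and which of them share an atom, nothing else in the molecule; no member has more than 10 non-hydrogen atoms.

As drawn, C8 carries four groups: a methylamino group through its nitrogen, the hydroxyl group O5-H5, the hydrogen H8 and a methylene group. That methylene group links C8 to C4, the aldehyde carbon, which holds a hydrogen of its own and a double bond to O1. The reactant is an open chain of three carbons, with an aldehyde at one end and, at the other, a carbon that holds both a nitrogen and a hydroxyl group. Two hydrogens change places in this step. C8-H8 breaks and C4-H8 forms, so H8 passes from carbon to carbon. O5-H5 breaks and O1-H5 forms, so H5 passes from oxygen to oxygen. C8-O5 rises to a double bond, and C4-O1 drops to a single bond. At the saddle point the reacting atoms C4, H8, C8, O5, H5 and O1 form a ring of six atoms. The product is an amide with its carbonyl oxygen O5 on C8 and a primary alcohol at C4, which now bears the former H8 and the hydroxyl group O1-H5.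

Electronic energies in the gas phase, barriers from the minimum at the reactant end of the path; both levels on geometries from B3LYP-D3(BJ)/def2-SVP. 47.0 kcal/mol at M06-2X/def2-TZVP, 46.6 kcal/mol at ωB97M-V/def2-TZVP: this step's barrier moves by -0.4 kcal/mol between the two. That move has a median of -0.9 kcal/mol in its class (80 steps computed alike) and runs from -1.5 kcal/mol to -0.3 kcal/mol in eight of ten: this step lies inside that span. For a next step computed alike expect the barrier at ωB97M-V/def2-TZVP within 0.6 kcal/mol of its barrier at M06-2X/def2-TZVP plus the class's median: in the class itself that held for eight of ten or more of the steps. This step's own barriers, 47.0 kcal/mol at M06-2X/def2-TZVP and 46.6 kcal/mol at ωB97M-V/def2-TZVP, differ by 0.4 kcal/mol; adding the median gives 46.1 kcal/mol and leaves 0.5 kcal/mol: within the allowance; here the barrier at M06-2X/def2-TZVP taken as it is lies nearer than the sum. This step is one of the 80 steps counted.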